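`C[C@@H:4](c1c(F)c(F)c(F)c(F)c1F)[OH:3].C[N:2]=[CH2:5]`

Notes to self on this one. Four bonds have to change: H4-C5 and H3-N2 form, H4-C4 and O3-H3 break. The reaction as drawn is `C[C@@H:4](c1c(F)c(F)c(F)c(F)c1F)[OH:3].C[N:2]=[CH2:5]>>C[C:4](c1c(F)c(F)c(F)c(F)c1F)=[O:3].C[NH:2][CH3:5]`. The step drawn here, read from left to right, is an uncatalysed transfer of two hydrogens from an alcohol to an imine.

Starting on the left, the alcohol `C[C@H:4]([OH:3])c1c(F)c(F)c(F)c(F)c1F` has C4 bonded to a methyl group, to the fluorinated aryl ring, to O3 and to H4, and H3 is bonded to O3. That ring has six carbons and carries five fluorines, one on every position open to it. The partner, the imine `[CH2:5]=[N:2]C`, has a methyl group on N2 and a methylene end at C5, with C5 double-bonded to N2. On the right stand the ketone `C[C:4](=[O:3])c1c(F)c(F)c(F)c(F)c1F` and the amine `C[NH:2][CH3:5]`. The former H4 is now bonded to C5 and the former H3 to N2, so H4 travels from carbon to carbon and H3 from oxygen to nitrogen. C4-O3 rises to a double bond. C5-N2 drops to a single bond. Both hydrogens come from neighbouring atoms of one molecule, C4 and O3, and end up on neighbouring atoms of the other, C5 and N2. The atoms to keep an eye on are these six; the methyl groups and the ring stay as drawn.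

Three things are open for me: where the transition state lies, how high it stands, and how the four bonds look there.

To put energies on this path, the level is B3LYP-D3(BJ)/def2-SVP in the gas phase, the energies are given in electronic energy and a barrier is counted from the complex of the two partners, unless something else is named. For the bonds, the charges are IAO charges and the bond orders are of Wiberg's kind, in the IAO basis.

Where does the transition state lie?

The transition state lies at 47% of the stretch of the path in which the bonds change. Along the path the bonds change in one stage.

How do H3 and H4 stand at that point, each between the atom it leaves and the atom it goes to?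

47% into the stretch of the path in which the bonds change, the electronic energy at B3LYP-D3(BJ)/def2-SVP in the gas phase stands at 31.4 kcal/mol above the complex of the two partners; H4-C5 is 1.53 Å long (bond order 0.32), H3-N2 is 1.15 Å long (0.59), H4-C4 is 1.26 Å long (0.60), O3-H3 is 1.36 Å long (0.30).

Where does that put the transition state by bond order?

The four forming and breaking bonds have made 48% of their change in bond order at the transition state, on average: by that measure (under 40% early, over 60% late) it is central; where it lies on the way, in per cent of the stretch, is another measure.

How high is the climb from the complex of the two partners?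

The climb comes out as a barrier of 31.4 kcal/mol above the complex of the two partners, in electronic energy at B3LYP-D3(BJ)/def2-SVP in the gas phase. Beside it stands a barrier of 38.6 kcal/mol above the complex of the two partners, in electronic energy at ωB97M-V/def2-TZVP//B3LYP-D3(BJ)/def2-SVP in the gas phase.

Towards the close of the stretch, how do H4-C5 and H3-N2 stand, and what is left of H4-C4 and O3-H3?

95% into the stretch of the path in which the bonds change, the electronic energy at B3LYP-D3(BJ)/def2-SVP in the gas phase stands at 8.7 kcal/mol above the complex of the two partners; H4-C5 is 1.12 Å long (bond order 0.87), H3-N2 is 1.02 Å long (0.85), H4-C4 is 1.91 Å long (0.06), O3-H3 is 1.79 Å long (0.05).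

From the point at 95% of that stretch the energy has 13.1 kcal/mol yet to fall to the minimum at the product end of the path. The step has a reaction energy that comes to -4.4 kcal/mol between the minima at the two ends of the path, in electronic energy at B3LYP-D3(BJ)/def2-SVP in the gas phase.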